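`CC[C:7](=[CH2:9])/[CH:6]=[CH:1]\[CH:4]=[CH:10]/[CH3:5]`

I begin with the groups. C7 carries an ethyl group and a double bond to C9, a methylene end. C7 is also joined to C6, and the chain runs on through C1, C4 and C10 to C5, a methyl group at the other end. H5 is one of its hydrogens. I count seven carbons from C9 to C5. The drawn double bonds are C7-C9, C1-C6 and C10-C4. I write the step down: `CC[C:7](=[CH2:9])/[CH:6]=[CH:1]\[CH:4]=[CH:10]/[CH3:5]>>CC/[C:7]([CH3:9])=[CH:6]/[CH:1]=[CH:4]\[CH:10]=[CH2:5]`.

Now I read the bonds, one at a time. H5-C5 breaks. H5-C9 forms. So one bond forms and one breaks, and both belong to the same hydrogen. The rest is a change of order along the chain. C5-C10 rises to a double bond. C4-C1 rises to a double bond. C6-C7 rises to a double bond. C10-C4 drops to a single bond. C1-C6 drops to a single bond. C7-C9 drops to a single bond. C9 ends as a methyl group and C5 as a methylene end, and the ethyl group stays on C7.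

As drawn, from left to right, this step is a [1,7]-sigmatropic hydrogen shift.

Next I fix the geometries. The saddle point and the minima on both sides were optimised at B3LYP-D3(BJ)/def2-SVP in the gas phase. Every other level here is a single point on those geometries. Two things are open. How high is the barrier? Does the product lie below the reactant?

Unless something else is named, an energy here is an electronic energy at B3LYP-D3(BJ)/def2-SVP in the gas phase, and a barrier is counted from the reactant at its lowest located minimum. The step costs a 19.7 kcal/mol barrier in electronic energy above the reactant at its lowest located minimum at B3LYP-D3(BJ)/def2-SVP in the gas phase. For the two sides the calculation gives a reaction energy in electronic energy between the separate, relaxed molecules of the two sides at B3LYP-D3(BJ)/def2-SVP in the gas phase that comes to -3.6 kcal/mol.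

I have my reference. How far does the number differ from level to level? I take the levels one after another.

On these geometries the step costs a 21.3 kcal/mol barrier in electronic energy above the reactant at its lowest located minimum at B3LYP/def2-SVP//B3LYP-D3(BJ)/def2-SVP in the gas phase. Its counterpart for the two sides is a reaction energy in electronic energy between the separate, relaxed molecules of the two sides at B3LYP/def2-SVP//B3LYP-D3(BJ)/def2-SVP in the gas phase that comes to -4.6 kcal/mol. Set against B3LYP-D3(BJ)/def2-SVP, B3LYP/def2-SVP//B3LYP-D3(BJ)/def2-SVP raises the barrier, counted from the reactant at its lowest located minimum, by 1.6 kcal/mol, both in electronic energy in the gas phase.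

What does the next level make of the same saddle point? I write down a 17.9 kcal/mol barrier in electronic energy above the reactant at its lowest located minimum at PBE0-D3(BJ)/def2-SVP//B3LYP-D3(BJ)/def2-SVP in the gas phase. For the two sides I write down a reaction energy in electronic energy between the separate, relaxed molecules of the two sides at PBE0-D3(BJ)/def2-SVP//B3LYP-D3(BJ)/def2-SVP in the gas phase that comes to -3.9 kcal/mol. Set against B3LYP-D3(BJ)/def2-SVP, PBE0-D3(BJ)/def2-SVP//B3LYP-D3(BJ)/def2-SVP lowers the barrier, counted from the reactant at its lowest located minimum, by 1.8 kcal/mol, both in electronic energy in the gas phase.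

One level remains. Here I note a 21.6 kcal/mol barrier in electronic energy above the reactant at its lowest located minimum at ωB97X-D/def2-SVP//B3LYP-D3(BJ)/def2-SVP in the gas phase. The two sides come with a reaction energy in electronic energy between the separate, relaxed molecules of the two sides at ωB97X-D/def2-SVP//B3LYP-D3(BJ)/def2-SVP in the gas phase that comes to -3.6 kcal/mol. Set against B3LYP-D3(BJ)/def2-SVP, ωB97X-D/def2-SVP//B3LYP-D3(BJ)/def2-SVP raises the barrier, counted from the reactant at its lowest located minimum, by 1.8 kcal/mol, both in electronic energy in the gas phase.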